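`[CH3:3][OH:8].COC(=O)c1ccc(/[CH:6]=[N:9]/C)cc1>>[CH2:3]=[O:8].COC(=O)c1ccc([CH2:6][NH:9]C)cc1`

`[CH3:3][OH:8].CC/[CH:6]=[N:9]/C>>[CH2:3]=[O:8].CC[CH2:6][NH:9]C`

Taken from left to right as drawn, the one reaction is an uncatalysed transfer of two hydrogens from an alcohol to an imine and so is the other.

Single change between the two structures: the group on C6, which is the 4-(methoxycarbonyl)phenyl group in the 4-(methoxycarbonyl)phenyl member and an ethyl group in the ethyl member. Left-hand side, both members: two molecules. One is methanol, with C3 as its carbon and O8 as its oxygen; H8 sits on O8, H3 on C3. The other is the imine, with a double bond between C6 and N9, one hydrogen on C6 and a methyl group on N9. Right-hand side, both members: formaldehyde, built from C3 and O8, and a secondary amine.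

Bonds, same in both members. Two form: H3-C6 and H8-N9. Two break: H3-C3 and O8-H8. C3-O8 rises to a double bond, and C6-N9 drops to a single bond.

Now the position of the changed group. On the left-hand side it is bonded directly to C6, so it stands on an atom whose bonds change. In the 4-(methoxycarbonyl)phenyl member, C6 is joined to a ring carbon, and the ester group stands further off, para to that carbon. In the ethyl member, C6 is joined to the methylene carbon of the ethyl group, and the terminal methyl carbon lies two bonds from C6. On the right-hand side the group is again on C6, which there is a methylene carbon carrying the former H3 and bonded to N9.

The level B3LYP-D3(BJ)/def2-SVP and the gas phase are common to the four reaction energies; lower means further towards the negative; at 1.0 kcal/mol or less apart, two reaction energies are too close to call; either member's reaction energy is a difference between the separate, relaxed molecules of the two sides: right-hand side less left-hand side; structures are not part of the comparison: reactants and products are those of B3LYP-D3(BJ)/def2-SVP, and so are the harmonic frequencies; the zero-point-corrected energy of a molecule is its electronic energy together with what its harmonic vibrations hold at absolute zero.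

The 4-(methoxycarbonyl)phenyl member has a reaction energy of 2.6 kcal/mol in electronic energy, the ethyl member one of 0.3 kcal/mol; the ethyl member's reaction energy is the lower of the two, by 2.3 kcal/mol.

The reaction energies in the zero-point-corrected energy are 2.4 kcal/mol (the 4-(methoxycarbonyl)phenyl member) and 0.3 kcal/mol (the ethyl member): a difference of 2.1 kcal/mol, and the ethyl member lies lower.

The difference, the ethyl member's reaction energy less the 4-(methoxycarbonyl)phenyl member's, is itself a reaction energy: that of a formal exchange, the ethyl member's reaction run forwards and the 4-(methoxycarbonyl)phenyl member's run backwards.

Between electronic energy and the zero-point-corrected energy the shifts in reaction energy are -0.2 kcal/mol for the 4-(methoxycarbonyl)phenyl member, 0.0 kcal/mol for the ethyl member; that takes the difference from -2.3 kcal/mol to -2.1 kcal/mol: a change of 0.2 kcal/mol.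

For this class the count runs over 133 pairs, which draw on 123 reactions: 0.2 kcal/mol is the median size of a difference's change, 0.3 kcal/mol that of a reaction energy's shift; in eight pairs out of ten the change is 0.3 kcal/mol or less; of 91 pairs with a lower member in electronic energy, that member is still the lower in the zero-point-corrected energy in 90, the other one in none, and the call is too close in 1; that count includes this pair.

In the case of one more pair from this class, no correction is applied: the difference in electronic energy is taken over in the zero-point-corrected energy, and eight times out of ten that misses by 0.3 kcal/mol or less; in 90 of the 91 ranked pairs the lower member stays the same; one reaction energy alone shifts by 0.3 kcal/mol in the median, more than the 0.2 kcal/mol of a difference but short of double; what is measured is the change of the kind of energy, not the error of the harmonic treatment.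

For this pair the rule is off by 0.2 kcal/mol, a miss within the 0.3 kcal/mol that covers eight pairs in ten; and the ethyl member keeps the lower reaction energy from electronic energy to the zero-point-corrected energy.

How often such an estimate holds was counted on some computed cases of the class; for further cases it may hold less often.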